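Start with what hangs on the reacting atoms, as anyone would with a drawing on the desk. Take the trifluoromethyl member, `Fc1cc2[c:5]([C:8](=[O:9])[O-:10])[n:4][o:6][c:3]2cc1C(F)(F)F`. A five-membered ring with a nitrogen and an oxygen side by side is fused to a benzene ring. C5 sits in that five-membered ring and carries the carboxylate group through C8, with O9 and O10 on C8. N4 is joined to C5 and to O6, and O6 is joined to C3, a ring-fusion carbon of the benzene ring.

The change as drawn is `Fc1cc2[c:5]([C:8](=[O:9])[O-:10])[n:4][o:6][c:3]2cc1C(F)(F)F>>[O:9]=[C:8]=[O:10].Fc1cc([C:5]#[N:4])[c:3]([O-:6])cc1C(F)(F)F`. Two bonds break in it, C8-C5 and N4-O6. No bond forms between atoms that were apart. The carboxylate group leaves as carbon dioxide. C5 and N4 stay joined and end up as a cyano group on the benzene ring, and O6 stays on C3 as an anionic oxygen. The five-membered ring is gone from the product. All six members of the series do this same job.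

What differs is one group on the benzene ring. Walk around that ring from C3, away from the fusion: an unsubstituted ring carbon comes next, then the carbon with the varied group, then the carbon with fluorine, which is the same in all six. The varied group stands two ring bonds from C3, para to the other fusion carbon, the one that carries C5. It sits on none of the reacting atoms.

Sorted by the atom that joins the group to the ring, the six fall into four sets. Three join through carbon: the trifluoromethyl member already drawn, the methyl member, `Cc1cc2onc(C(=O)[O-])c2cc1F`, and the cyclopropyl member, `O=C([O-])c1noc2cc(C3CC3)c(F)cc12`. The methoxy member, `COc1cc2onc(C(=O)[O-])c2cc1F`, joins through oxygen, the nitro member, `O=C([O-])c1noc2cc([N+](=O)[O-])c(F)cc12`, through nitrogen, and the bromo member, `O=C([O-])c1noc2cc(Br)c(F)cc12`, through bromine itself.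

Anyone planning this reaction asks three plain things. How much energy comes out of it for each group? How high is the barrier? And what at the transition state moves along with that barrier?

Before any number, a word on the footing: unless something else is named, barriers are counted from the reactant at its lowest located minimum and given in electronic energy, in a conductor-like polarizable continuum model of acetonitrile, at ωB97M-V/def2-TZVP//B3LYP-D3(BJ)/ma-def2-SVP (with p functions on hydrogen); the geometries were optimised in that medium too.

Reaction energy comes first. For the ring opening the calculation finds a reaction energy for the trifluoromethyl member of -23.5 kcal/mol in electronic energy between the separate, relaxed molecules of the two sides at ωB97M-V/def2-TZVP//B3LYP-D3(BJ)/ma-def2-SVP (with p functions on hydrogen) in a conductor-like polarizable continuum model of acetonitrile. Swapping the group on the ring gives a reaction energy for the methoxy member of -22.6 kcal/mol in electronic energy between the separate, relaxed molecules of the two sides at ωB97M-V/def2-TZVP//B3LYP-D3(BJ)/ma-def2-SVP (with p functions on hydrogen) in a conductor-like polarizable continuum model of acetonitrile. Next in line stands a reaction energy for the methyl member of -21.2 kcal/mol in electronic energy between the separate, relaxed molecules of the two sides at ωB97M-V/def2-TZVP//B3LYP-D3(BJ)/ma-def2-SVP (with p functions on hydrogen) in a conductor-like polarizable continuum model of acetonitrile. The halogen brings a reaction energy for the bromo member of -23.7 kcal/mol in electronic energy between the separate, relaxed molecules of the two sides at ωB97M-V/def2-TZVP//B3LYP-D3(BJ)/ma-def2-SVP (with p functions on hydrogen) in a conductor-like polarizable continuum model of acetonitrile. Then comes a reaction energy for the cyclopropyl member of -21.4 kcal/mol in electronic energy between the separate, relaxed molecules of the two sides at ωB97M-V/def2-TZVP//B3LYP-D3(BJ)/ma-def2-SVP (with p functions on hydrogen) in a conductor-like polarizable continuum model of acetonitrile. The remaining group gives a reaction energy for the nitro member of -24.8 kcal/mol in electronic energy between the separate, relaxed molecules of the two sides at ωB97M-V/def2-TZVP//B3LYP-D3(BJ)/ma-def2-SVP (with p functions on hydrogen) in a conductor-like polarizable continuum model of acetonitrile.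

Does the barrier move with those six values? Across the series the barrier in electronic energy above the reactant at its lowest located minimum at ωB97M-V/def2-TZVP//B3LYP-D3(BJ)/ma-def2-SVP (with p functions on hydrogen) in a conductor-like polarizable continuum model of acetonitrile goes up as the reaction energy in electronic energy between the separate, relaxed molecules of the two sides at ωB97M-V/def2-TZVP//B3LYP-D3(BJ)/ma-def2-SVP (with p functions on hydrogen) in a conductor-like polarizable continuum model of acetonitrile goes up. A line through the 6 members gives the barrier in electronic energy above the reactant at its lowest located minimum at ωB97M-V/def2-TZVP//B3LYP-D3(BJ)/ma-def2-SVP (with p functions on hydrogen) in a conductor-like polarizable continuum model of acetonitrile a slope of 0.5 kcal/mol per kcal/mol against the reaction energy in electronic energy between the separate, relaxed molecules of the two sides at ωB97M-V/def2-TZVP//B3LYP-D3(BJ)/ma-def2-SVP (with p functions on hydrogen) in a conductor-like polarizable continuum model of acetonitrile, with r squared 1.00 and a scatter of 0.0 kcal/mol.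

Does the line stand up when one member is held back from it? A line against the reaction energy in electronic energy between the separate, relaxed molecules of the two sides at ωB97M-V/def2-TZVP//B3LYP-D3(BJ)/ma-def2-SVP (with p functions on hydrogen) in a conductor-like polarizable continuum model of acetonitrile that was fitted without the nitro member puts the barrier in electronic energy above the reactant at its lowest located minimum at ωB97M-V/def2-TZVP//B3LYP-D3(BJ)/ma-def2-SVP (with p functions on hydrogen) in a conductor-like polarizable continuum model of acetonitrile of that member at 27.6 kcal/mol, which came out 0.1 kcal/mol too high.

Now the barriers themselves, set in pairs. Side by side, the barrier in electronic energy above the reactant at its lowest located minimum at ωB97M-V/def2-TZVP//B3LYP-D3(BJ)/ma-def2-SVP (with p functions on hydrogen) in a conductor-like polarizable continuum model of acetonitrile for the trifluoromethyl member, 28.3 kcal/mol, and that for the methoxy member, 28.7 kcal/mol, are about the same. In the next pair, the barrier in electronic energy above the reactant at its lowest located minimum at ωB97M-V/def2-TZVP//B3LYP-D3(BJ)/ma-def2-SVP (with p functions on hydrogen) in a conductor-like polarizable continuum model of acetonitrile for the methyl member, 29.5 kcal/mol, is higher than that for the bromo member, 28.1 kcal/mol. The two remaining members make the third pair, where the barrier in electronic energy above the reactant at its lowest located minimum at ωB97M-V/def2-TZVP//B3LYP-D3(BJ)/ma-def2-SVP (with p functions on hydrogen) in a conductor-like polarizable continuum model of acetonitrile for the nitro member, 27.5 kcal/mol, is lower than that for the cyclopropyl member, 29.4 kcal/mol. Over all six, the calculation has a range of 2.0 kcal/mol between the lowest and the highest value of the barrier in electronic energy above the reactant at its lowest located minimum at ωB97M-V/def2-TZVP//B3LYP-D3(BJ)/ma-def2-SVP (with p functions on hydrogen) in a conductor-like polarizable continuum model of acetonitrile in the series.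

Does the reaction energy go along with the barrier here?

Among the six members, in every pair that differs in both, the lower barrier in electronic energy above the reactant at its lowest located minimum at ωB97M-V/def2-TZVP//B3LYP-D3(BJ)/ma-def2-SVP (with p functions on hydrogen) in a conductor-like polarizable continuum model of acetonitrile goes with the lower reaction energy between the separate, relaxed molecules of the two sides.

The next quantity is the N4-O6 distance at the transition state. The optimised structures have N4-O6 at 2.08 Å at the transition state of the trifluoromethyl member, N4-O6 at 2.12 Å at the transition state of the methoxy member and N4-O6 at 2.12 Å at the transition state of the methyl member. The set is completed by N4-O6 at 2.09 Å at the transition state of the bromo member, N4-O6 at 2.12 Å at the transition state of the cyclopropyl member and N4-O6 at 2.06 Å at the transition state of the nitro member.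

Does that distance go along with the barrier?

Among the six members, in every pair that differs in both, the lower barrier in electronic energy above the reactant at its lowest located minimum at ωB97M-V/def2-TZVP//B3LYP-D3(BJ)/ma-def2-SVP (with p functions on hydrogen) in a conductor-like polarizable continuum model of acetonitrile goes with the shorter N4-O6 distance at the transition state; in two further pairs the barrier differs though that distance does not.

Bond orders are Wiberg bond orders in the IAO basis, at B3LYP-D3(BJ)/ma-def2-SVP (with p functions on hydrogen).

Where on the path does the saddle point stand, and which of the two breaking bonds has come further there? The transition state is central in all six members. For one group, C8-C5 stands at 45% of its change in bond order at the transition state of the nitro member, and N4-O6 stands at 64% of its change in bond order. Among the groups joined through carbon, C8-C5 stands at 46% of its change in bond order at the transition state of the methyl member, and N4-O6 stands at 67% of its change in bond order. At the transition state of the trifluoromethyl member, N4-O6 is further along than C8-C5.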